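`CO[C:8]([O:1][CH2:3][C:5](c1ccccc1)=[CH2:2])=[S:9]>>CO[C:8](=[O:1])[S:9][CH2:2][C:5](c1ccccc1)=[CH2:3]`

`CO[C:8]([O:1][CH2:3][C:5](OC(C)(C)C)=[CH2:2])=[S:9]>>CO[C:8](=[O:1])[S:9][CH2:2][C:5](OC(C)(C)C)=[CH2:3]`

The two reactions shown share their class: either one, taken from left to right as drawn, is a [3,3] rearrangement of an O-allylic thiono compound to the S-allylic thiolo compound, drawn as one step.

Swap one group and you have the other reaction: C5 carries a phenyl ring in the phenyl member and a tert-butoxy group, bonded through its oxygen, in the tert-butoxy member. On the left-hand side of each reaction, S9 is the double-bonded partner of C8, and O1 ties C8 to the three-carbon unit through C3, with C2 as the methylene end. On the right-hand side, O1 is the double-bonded partner of C8, and S9 ties C8 to those three carbons through C2, with C3 as the methylene end. Counting bonds for both members at once, the right-hand side has a new bond S9-C2, and O1-C3 is lost. C8-O1 rises to a double bond and S9-C8 drops to a single bond. C3-C5 rises to a double bond and C5-C2 drops to a single bond. The changed group is bonded to C5 on both sides, so it stands directly on an atom whose bonds change, the centre carbon of the three.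

The level B3LYP-D3(BJ)/def2-SVP and the gas phase are common to the four reaction energies; lower means more negative or less positive, and a lower member is named only where the two differ by more than 1.0 kcal/mol; both reaction energies are defined alike: the difference between the reactant and the product, each at its lowest located minimum, with the left-hand side subtracted; the structures of reactants and products were optimised once, at B3LYP-D3(BJ)/def2-SVP, and their harmonic frequencies come from that level too; the zero-point-corrected energy of a molecule is its electronic energy together with what its harmonic vibrations hold at absolute zero.

In electronic energy the phenyl member shows a reaction energy of -15.0 kcal/mol, the tert-butoxy member one of -17.0 kcal/mol: a difference of 2.0 kcal/mol, and the tert-butoxy member lies lower.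

Taken in the zero-point-corrected energy, the reaction energy is -15.9 kcal/mol in the phenyl member's case and -17.8 kcal/mol in the tert-butoxy member's; the two differ by 1.9 kcal/mol, with the tert-butoxy member the lower.

The difference, the tert-butoxy member's reaction energy less the phenyl member's, is itself a reaction energy: that of a formal exchange, the tert-butoxy member's reaction run forwards and the phenyl member's run backwards.

Between electronic energy and the zero-point-corrected energy the shifts in reaction energy are -0.9 kcal/mol for the phenyl member, -0.8 kcal/mol for the tert-butoxy member; that takes the difference from -2.0 kcal/mol to -1.9 kcal/mol: a change of 0.1 kcal/mol.

From 121 reactions of this class 143 pairs were formed and counted: one reaction energy shifts by 0.9 kcal/mol and a pair's difference by 0.1 kcal/mol (median sizes); in eight pairs out of ten the difference changes by 0.2 kcal/mol at most; for the 64 pairs that can be ranked in electronic energy, the ranking in the zero-point-corrected energy is the same in 60, reversed in none and too close to call in 4; this pair is part of that count.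

If a further pair from the class is to be judged, take the difference in the zero-point-corrected energy to be its value in electronic energy: within 0.2 kcal/mol of that value eight times out of ten; in 60 of the 64 ranked pairs the lower member stays the same; one reaction energy alone shifts by 0.9 kcal/mol in the median, at least double the 0.1 kcal/mol of a difference; the 0.2 kcal/mol reflects how the differences scatter, not how accurate the harmonic treatment is.

Held against that rule, this pair's difference changes by 0.1 kcal/mol, within the rule's 0.2 kcal/mol; the ranking is the same both times: the tert-butoxy member lies lower in electronic energy and in the zero-point-corrected energy.

How often such an estimate holds was counted on some computed cases of the class; for further cases it may hold less often.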